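Which end of this nitrile ylide bonds to which alkene carbon, and how high is the barrier for each way round?

Start with the drawings. The ylide is `C[C:6]#[N+:3][CH2-:7]`: C6 carries a methyl group and is bonded to N3, and N3 is bonded to C7, a bare methylene end. Its partner is `COC[C:9]1=[CH:5]CCC1`, a five-membered ring with one double bond, between C9 and C5. C9 carries the methoxymethyl group and has no hydrogen, while C5 carries one hydrogen. So the two ends of the ylide differ by a methyl group, and the two alkene carbons differ by a methoxymethyl group against a hydrogen.

Each end of the ylide can reach either alkene carbon, and that is the fork. In one direction C6 bonds to C9 and C7 bonds to C5: `C[C:6]#[N+:3][CH2-:7].COC[C:9]1=[CH:5]CCC1>>COC[C@:9]12CCC[C@H:5]1[CH2:7][N:3]=[C:6]2C`. This is the methoxymethyl-bearing carbon at substituted carbon path, named for the ylide carbon that carries the methyl group. In the other direction C6 bonds to C5 and C7 bonds to C9: `C[C:6]#[N+:3][CH2-:7].COC[C:9]1=[CH:5]CCC1>>COC[C@:9]12CCC[C@H:5]1[C:6](C)=[N:3][CH2:7]2`. This is the methoxymethyl-bearing carbon at unsubstituted carbon path, where the methoxymethyl-bearing carbon meets the methylene end. Two bonds form on either path, the triple bond of the ylide, C6-N3, drops to a double bond, and the double bond of the ring, C9-C5, drops to a single bond. Each product is drawn with a new five-membered ring containing the nitrogen, fused to the old ring. In each product C9 has four carbon neighbours.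

Which pairing should one pick from the structures alone? The forecaster reasoned that C6 would be the end with the strongest donor character. It reasoned that the larger acceptor lobe of the alkene would sit on C5. The forecaster thought that the large lobes on C6 and C5 would pair up. It argued that the small methylene end C7 would approach C9 at less cost than the methyl-bearing C6. The forecaster expected that the methoxymethyl-bearing carbon at unsubstituted carbon path would have the lower barrier.

Energies are given in electronic energy at ωB97M-V/def2-TZVP//B3LYP-D3(BJ)/def2-SVP in the gas phase and a barrier is counted from the separated molecules, unless something else is named. The blind forecast that the methoxymethyl-bearing carbon at unsubstituted carbon path would have the lower barrier does not hold: the barrier in electronic energy above the separated molecules at ωB97M-V/def2-TZVP//B3LYP-D3(BJ)/def2-SVP in the gas phase on the methoxymethyl-bearing carbon at unsubstituted carbon path, 7.1 kcal/mol, and that on the methoxymethyl-bearing carbon at substituted carbon path, 6.7 kcal/mol, are about the same.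

By bond order is meant the Wiberg bond order in the IAO basis, at B3LYP-D3(BJ)/def2-SVP. Each transition state now has two questions to answer: how long are the forming bonds, and how far has each one come? Take the methoxymethyl-bearing carbon at substituted carbon path, with C6 facing C9 and C7 facing C5. Of the two forming bonds there, C7-C5 at the transition state of the methoxymethyl-bearing carbon at substituted carbon path, 2.51 Å, is longer than C6-C9, 2.43 Å. By bond order, C6-C9 stands at 22% of its change in bond order at the transition state of the methoxymethyl-bearing carbon at substituted carbon path, and C7-C5 stands at 23% of its change in bond order. C7-C5 and C6-C9 are about equally far along at the transition state of the methoxymethyl-bearing carbon at substituted carbon path.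

The methoxymethyl-bearing carbon at unsubstituted carbon path pairs the atoms the other way round, with C6 facing C5 and C7 facing C9. Of its two forming bonds, C6-C5 at the transition state of the methoxymethyl-bearing carbon at unsubstituted carbon path, 2.41 Å, is shorter than C7-C9, 2.54 Å. By bond order, C6-C5 stands at 23% of its change in bond order at the transition state of the methoxymethyl-bearing carbon at unsubstituted carbon path, and C7-C9 stands at 22% of its change in bond order. C6-C5 and C7-C9 are about equally far along at the transition state of the methoxymethyl-bearing carbon at unsubstituted carbon path.

On where each saddle point stands along its path, the transition state is early in both paths.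

Comparing the two barriers directly, the barrier in electronic energy above the separated molecules at ωB97M-V/def2-TZVP//B3LYP-D3(BJ)/def2-SVP in the gas phase of the methoxymethyl-bearing carbon at substituted carbon path and that of the methoxymethyl-bearing carbon at unsubstituted carbon path lie 0.4 kcal/mol apart, which counts as about the same. The methoxymethyl-bearing carbon at substituted carbon path and the methoxymethyl-bearing carbon at unsubstituted carbon path lie too close to name a winner. For the whole reaction, the reaction energy in electronic energy between the separate, relaxed molecules of the two sides at ωB97M-V/def2-TZVP//B3LYP-D3(BJ)/def2-SVP in the gas phase on the methoxymethyl-bearing carbon at unsubstituted carbon path, -80.0 kcal/mol, is lower than that on the methoxymethyl-bearing carbon at substituted carbon path, -78.8 kcal/mol. As a last check on the barriers, the barrier in electronic energy above the separated molecules at B3LYP-D3(BJ)/def2-SVP in the gas phase on the methoxymethyl-bearing carbon at unsubstituted carbon path, 3.7 kcal/mol, and that on the methoxymethyl-bearing carbon at substituted carbon path, 3.4 kcal/mol, are about the same.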